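The bonds to be made in `CO[C:1]([CH:6]=[CH2:8])=[CH2:2].C1CC[C:3](=[S:5])C1>>CO[C:1]1=[CH:6][CH2:8][S:5][C:3]2(CCCC2)[CH2:2]1` are C2-C3 and C8-S5. C3-S5 drops to a single bond, C2-C1 and C6-C8 drop to single bonds, and C1-C6 rises to a double bond. The carbon-sulfur double bond of the partner `S=C1CCCC1` adds across C2 and C8, the two ends of the diene `C=CC(=C)OC`. The product `COC1=CCSC2(CCCC2)C1` holds a new six-membered ring containing sulfur.

This diene carries a methoxy group on C1. The other member, `[CH2:8]=[CH:6][C:1](=[CH2:2])C=O`, carries a formyl group there, and the partner stays the same. C1 gains no new bond to the partner; it is bonded to C2, one end of a new bond, and to C6. How high is the barrier in each member? What differs at the transition state, in the new bonds and in the charges on the reacting atoms?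

The barriers come next. Here the level is ωB97M-V/def2-TZVP//B3LYP-D3(BJ)/def2-SVP in the gas phase, energies are told in electronic energy and a barrier is measured from the separated molecules, save where something else is named. Across the pair, going from the formyl member to the methoxy member raises the barrier in electronic energy above the separated molecules at ωB97M-V/def2-TZVP//B3LYP-D3(BJ)/def2-SVP in the gas phase by 3.4 kcal/mol, from 14.0 kcal/mol to 17.4 kcal/mol.

Now the two transition states. By bond order is meant the Wiberg bond order in the IAO basis, by charge the IAO charge, at B3LYP-D3(BJ)/def2-SVP. On the position along the path, the transition state is early in both members. C2 stands beside C1, and the inquiry opens with the new bond at that atom, C2-C3. What separates the members there? The two members are about the same in the C2-C3 distance, the charge on C8 and the charge on C3, all at the transition state. C8 lies two bonds from C1, at the other end of the diene. For the other new bond, C8-S5, C8-S5 at the transition state of the formyl member, 2.54 Å, is shorter than that bond at the transition state of the methoxy member, 2.65 Å. How evenly do the new bonds form in the formyl member? At the transition state of the formyl member, C2-C3 and C8-S5 are about equally far along.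

Charge sits on the atoms of both new bonds. On the diene side, the charge on C2 at the transition state of the methoxy member, -0.31 e, is more negative than that at the transition state of the formyl member, -0.23 e. On the partner side, the charge on S5 at the transition state of the methoxy member, -0.16 e, is more negative than that at the transition state of the formyl member, -0.06 e.

Where does the step end for the two members? The reaction energy in electronic energy between the separate, relaxed molecules of the two sides at ωB97M-V/def2-TZVP//B3LYP-D3(BJ)/def2-SVP in the gas phase for the methoxy member, -39.3 kcal/mol, is higher than that for the formyl member, -43.6 kcal/mol. The method used for the geometries gives barriers of its own: the barrier in electronic energy above the separated molecules at B3LYP-D3(BJ)/def2-SVP in the gas phase for the formyl member, 7.2 kcal/mol, is lower than that for the methoxy member, 10.4 kcal/mol.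

Which transition-state distance goes with the barrier in this pair?

In this pair the lower barrier in electronic energy above the separated molecules at ωB97M-V/def2-TZVP//B3LYP-D3(BJ)/def2-SVP in the gas phase goes with the shorter C8-S5 distance at the transition state.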